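Exam question: how does the exchange `C=[C:5](C)[C:2](C)(O)[CH2:3][OH:1]>>C=[C:5](C)[CH2:3][C:2](C)(O)[OH:1]` run, how high is its barrier, and what does its transition state look like?

A forecaster working blind could see the two structures, the bonds that change, the level of theory and the medium, and it could see no number of the calculation. The structures show the following. In the reactant, C2 carries a methyl group, a hydroxyl group, the alkene carbon C5 and the methylene carbon C3, and C3 carries the hydroxyl oxygen O1. In the product, C2 carries the methyl group, two hydroxyl groups and C3, and C3 carries C5 in place of O1. Two bonds break, C2-C5 and C3-O1, and two bonds form, C3-C5 and C2-O1. Atoms C2 and C3 stay bonded on both sides, and the alkene stays on C5, so the isopropenyl group and the hydroxyl group simply trade places across that pair of carbons.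

The forecaster pictured one cyclic transition state in which both groups travel across the same carbon-carbon bond. The forecaster judged such a double shift to be formally forbidden in its simplest form. The forecaster thought the step tolerable only because the alkenyl pi system could bridge both carbons and the lone pairs on oxygen could bridge them too. The forecaster reasoned that two strong bonds have to break with only partial compensation from the forming ones, and it reasoned that everything passes through a four-membered ring. The forecaster expected a barrier above that of a single shift to a cation. The forecaster judged the two ends of the reaction to lie close in energy, and it expected the transition state near the middle of the path. The forecaster pictured C2-C5 and C3-O1 stretched to bridging distances at that point.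

Turn now to the calculation, and to the carbon-carbon bond that breaks. The optimised structures have a C2-C5 distance of 1.53 Å at the reactant end of the path and a C2-C5 distance of 2.21 Å at the transition state. The forecast of 2.10 Å for C2-C5 was 0.11 Å too short, which counts as a hit. The carbon-oxygen bond that breaks comes next, with a C3-O1 distance of 1.40 Å at the reactant end of the path and a C3-O1 distance of 1.98 Å at the transition state. The forecast of 2.00 Å for C3-O1 was 0.02 Å too long, which counts as a hit. The bonds that form stand at a C3-C5 distance of 2.03 Å and a C2-O1 distance of 2.23 Å. Their final values are a C3-C5 distance of 1.51 Å at the product end of the path and a C2-O1 distance of 1.41 Å.

With the geometry in hand, the energy is the next question. Unless something else is named, an energy here is an electronic energy at ωB97M-V/def2-TZVP on geometries from B3LYP-D3(BJ)/def2-SVP in the gas phase, and a barrier is counted from the minimum at the reactant end of the path. The climb to the transition state is a barrier in electronic energy above the minimum at the reactant end of the path at ωB97M-V/def2-TZVP//B3LYP-D3(BJ)/def2-SVP in the gas phase that comes to 99.8 kcal/mol. The blind forecast of 52.0 kcal/mol for the barrier in electronic energy above the minimum at the reactant end of the path at ωB97M-V/def2-TZVP//B3LYP-D3(BJ)/def2-SVP in the gas phase was 47.8 kcal/mol too low. The step as a whole has a reaction energy in electronic energy between the minima at the two ends of the path at ωB97M-V/def2-TZVP//B3LYP-D3(BJ)/def2-SVP in the gas phase that comes to -10.6 kcal/mol. At this level the two ends lie further apart in energy than the forecaster judged, with the product lower.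

What remains is the look of the transition state. By bond order is meant the Wiberg bond order in the IAO basis, by charge the IAO charge, at B3LYP-D3(BJ)/def2-SVP. The migrating oxygen carries a charge of -0.54 e on O1 at the reactant end of the path and a charge of -0.79 e on O1 at the transition state. Its new partner has a charge of 0.21 e on C2 at the reactant end of the path and a charge of 0.38 e on C2 at the transition state. The breaking bonds stand at C2-C5 with a bond order of 0.27 and C3-O1 with a bond order of 0.34. The forming bonds stand at C3-C5 with a bond order of 0.40 and C2-O1 with a bond order of 0.19. In terms of progress, C2-C5 has made 73% of its change in bond order, and C3-O1 has made 67% of its change in bond order. For the new bonds, C3-C5 has made 39% of its change in bond order, and C2-O1 has made 17% of its change in bond order. Along the path C2-O1 lags behind C2-C5, and along the path the bonds change in one stage. The four forming and breaking bonds have made 49% of their change in bond order on average at the transition state. The blind forecast that the transition state would be central holds: the transition state is central.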